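`CC(=O)[N-:9][N+:7](C)=[CH2:1].C[C:6]#[C:5]C=O`

An acetyl group on N9, a methyl group on N7, a bare methylene end at C1, a methyl group on C6 and an aldehyde group on C5: that is what I see on the reacting atoms in `CC(=O)[N-:9][N+:7](C)=[CH2:1].C[C:6]#[C:5]C=O>>CC(=O)[N:9]1[N:7](C)[CH2:1][C:6](C)=[C:5]1C=O`.

The step drawn here, read from left to right, is a 1,3-dipolar cycloaddition of an azomethine imine to an alkyne.

The left-hand side holds two molecules. One is a chain of three reacting atoms: C1 is double-bonded to N7, N7 carries the formal positive charge, and N9 beside it carries the formal negative charge. The other is a chain of four carbons with a triple bond between C6 and C5. The right-hand side is one neutral molecule built on a five-membered ring of two neighbouring nitrogens and three carbons. Two bonds form: C1-C6 forms between the methylene carbon and the alkyne carbon bearing the methyl group, and N9-C5 forms between the acetyl-bearing nitrogen and the alkyne carbon bearing the aldehyde group. C1-N7 drops to a single bond. C6-C5 drops to a double bond. Both formal charges are gone on the product side. There the acetyl group and the aldehyde group stand on neighbouring ring atoms, N9 and C5.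

One set of geometries, optimised at B3LYP-D3(BJ)/def2-SVP, serves both levels; a reaction energy is the difference between the separate, relaxed molecules of the two sides; electronic energies in the gas phase are used throughout. At B3LYP/def2-SVP this step's reaction energy is -56.7 kcal/mol; at B3LYP-D3(BJ)/def2-SVP it is -65.7 kcal/mol: the reaction energy shifts by -9.0 kcal/mol. Within the class, over 137 counted steps, the median shift is -7.9 kcal/mol, with eight of ten between -9.4 kcal/mol and -6.8 kcal/mol; this step is among those counted and lies inside that span. Given a further step of the class, the estimate of the reaction energy at B3LYP-D3(BJ)/def2-SVP is the value at B3LYP/def2-SVP less 7.9 kcal/mol, give or take 1.5 kcal/mol, that span's farthest reach from its median; the margin is on the shift between the two levels alone, not on how accurate either level is. For this step the rule yields -56.7 kcal/mol less 7.9 kcal/mol, that is -64.6 kcal/mol; at B3LYP-D3(BJ)/def2-SVP the calculation gives -65.7 kcal/mol; the difference, 1.1 kcal/mol, is inside the margin.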